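Here is the step: `[Rh+2:1]<-1<-2<-3<-4([O:5]C(C(C)(C)C)=[O:6])(<-[n:2]5c(-c6[cH:3]c(ccc6)F)nc([C@@H](O)CO)cc5-c5cccs5)<-[c]5([c]1(C)[c-]4([c]2([c]35C)C)C)C>>[Rh+2:1]<-1<-2<-3<-45(<-[O:5]=C(C(C)(C)C)[OH:6])(<-[c]6([c]1([c]4(C)[c-]3([c]62C)C)C)C)<-[n:2]1c(-c2cccc([c:3]25)F)nc([C@H](CO)O)cc1-c1cccs1`

Begin at the fluorine, on the aryl ring, at the carbon bonded to C3, which carries H3. That aryl ring hangs from the pyrimidine ring at the carbon between its nitrogens. The far side of the pyrimidine carries a diol chain, and a thienyl group sits on the carbon bonded to N2, the nitrogen that leads to Rh1. At the start Rh1 bears pentamethylcyclopentadienyl and pivalate. O5 is the pivalate oxygen on Rh1, and O6 is its partner. The neural network potential OrbMol v2 yielded both geometries and energies. Arrows mark atoms through which ligands lend electrons to the metal, and neighbouring carbons with arrows are held side-on as one unit. At the start C3 touches Rh1, a contact that is not drawn. By the drawing, Rh1-C3 and H3-O6 form, and C3-H3 breaks. In kind, the step is a metalation of an aromatic carbon by rhodium, with the proton passed to a bound carboxylate. The start is the form with one carboxylate arm free, and the cost of reaching it from the chelate is not counted.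

The forecaster had a note on the starting form, the drawing and the kind of step, and no number, and it read the metal as a cationic, electron-poor rhodium centre held by the methyl-rich ring and N2, with O6 free to act as an internal base. It took the step for the usual concerted, base-assisted cleavage, and it reasoned that the arene leaning onto the metal through C3 had already paid much of the cost of ring rotation and approach, leaving mainly the stretch of C3-H3 while O6 swung in. A fairly strong carboxylate base and an electrophilic metal both pointed it to a modest barrier, and it judged that the fluorine beside C3 acidified C3-H3 and strengthened the growing metal-aryl bond, which lowered its estimate further. Crowding from the thienyl group beside N2 and from the methyl-rich ring pushed back only a little, it thought, by straining the metal ring being formed. For the end it pictured pivalic acid kept on the metal through O5, with the new O6-H3 group able to reach toward the metal-bound aryl region, and it reckoned that a strong metal-aryl bond and the chelate made the step mildly downhill. At the transition state it took the metal-carbon bond as almost formed, as C3 began near the metal, and it placed the proton about midway across.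

Now the calculation. OrbMol v2 approximates ωB97M-V/def2-TZVPD; a small network taught at that level on similar steps corrected its electronic energies. The system is a singly charged cation, treated without a counterion. The measure is gas-phase electronic energy, from the first minimum. The path crosses a 4.0 kcal/mol barrier. The path was followed from a single starting conformer. On the barrier the forecaster named 9.0 kcal/mol, which is 5.0 kcal/mol too high. The electronic energies include no zero-point energy, and a hydrogen moves in this step. The step ends 13.8 kcal/mol below its start, which leaves 17.8 kcal/mol for the reverse step. For the end minus the start the guess stood at -4.0 kcal/mol, 9.8 kcal/mol too high.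

How far has the metal reached toward carbon? At the transition state Rh1-C3 measures 2.22 Å; it is 2.57 Å in the first minimum and 2.03 Å in the second minimum. For Rh1-C3 in the transition structure the forecast came to 2.20 Å, 0.02 Å too short. And where is the proton on its way over? In the first minimum C3-H3 is 1.09 Å, at the saddle point 1.27 Å. On C3-H3 at the saddle point the forecaster named 1.36 Å, which is 0.09 Å too long. At the transition state H3-O6 is 1.37 Å, in the second minimum 0.98 Å. At the transition state the angle C3-H3-O6 comes to 169°. Around the metal, the other holds read as follows. Rh1-O5 is 2.06 Å in the first minimum, 2.11 Å in the transition structure and 2.18 Å in the second minimum. In the first minimum Rh1-N2 is 2.18 Å, at the saddle point 2.19 Å, in the second minimum 2.17 Å. At the transition state the angle O5-Rh1-C3 comes to 94°. The angle N2-Rh1-C3 runs from 76° in the transition state to 79° in the second minimum.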